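`CO/[CH:2]=[CH:5]\[CH2:6][O:3][CH:4]=[CH2:9]`

Two bonds carry this rearrangement: C9-C2 forms and O3-C6 breaks. The reactant `CO/[CH:2]=[CH:5]\[CH2:6][O:3][CH:4]=[CH2:9]` is an allyl vinyl ether in which O3 links the methylene carbon C6 to the vinyl carbon C4, and in which C2 bears a methoxy group. The product is `CO[C@@H:2]([CH2:9][CH:4]=[O:3])[CH:5]=[CH2:6]`. In the drawn structures the remaining four changes can be read off directly. C4-O3 rises to a double bond, giving the aldehyde. C6-C5 rises to a double bond, giving the terminal vinyl group. C9-C4 drops to a single bond. C5-C2 drops to a single bond. C2 ends as a stereocentre that carries the methoxy group, the new methylene C9 and the vinyl group.

The six labelled atoms C2, C5, C6, O3, C4 and C9 make up the reacting set. At the transition state the reacting atoms form a ring of six atoms, and its shape is a chair.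

What the drawing leaves open is the timing. Where on the path does the transition state lie? Do the carbon-carbon bond and the carbon-oxygen bond change in step, or does one run ahead of the other? How high is the barrier?

Two conventions are needed for what comes next. For the energies, the level is B3LYP-D3(BJ)/def2-SVP in the gas phase and the energies are given in electronic energy, unless something else is named; a barrier is counted from the minimum at the reactant end of the path. For the bonding, the bond orders are of Wiberg's kind, in the IAO basis and the charges are IAO charges.

The place to begin is the reactant end of the path, where the quantities to inspect are the separation of the two carbon termini and the state of the ether linkage. There, 1% into the stretch of the path in which the bonds change, the electronic energy at B3LYP-D3(BJ)/def2-SVP in the gas phase stands at 10.7 kcal/mol above the minimum at the reactant end of the path; C9-C2 is 2.78 Å long (bond order 0.03), O3-C6 is 1.50 Å long (0.86).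

The location of the saddle point is the next matter, and the transition state comes at 40% of the stretch of the path in which the bonds change. The calculation finds there a barrier in electronic energy above the minimum at the reactant end of the path at B3LYP-D3(BJ)/def2-SVP in the gas phase that comes to 25.2 kcal/mol. A single-point evaluation on the same geometry returns a barrier in electronic energy above the minimum at the reactant end of the path at ωB97M-V/def2-TZVP//B3LYP-D3(BJ)/def2-SVP in the gas phase that comes to 30.7 kcal/mol.

Beyond the saddle point the same two distances and their bond orders are again what to look at, now on the product side of the path. At that stage, 75% into the stretch of the path in which the bonds change, the electronic energy at B3LYP-D3(BJ)/def2-SVP in the gas phase stands at 13.7 kcal/mol above the minimum at the reactant end of the path; C9-C2 is 1.99 Å long (bond order 0.67), O3-C6 is 2.37 Å long (0.08).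

There remains the question of sequence between the two bonds, which the drawn structures leave undecided. In the computed bond orders, along the path C9-C2 lags behind O3-C6.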